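`COC(=O)[CH:8]=[N+:3]=[N-:1].CC(C)[C:5]#[CH:4]`

I start with the ring of reacting atoms at the saddle point: five atoms, C8, N3, N1, C4 and C5, and this is the step that holds them: `COC(=O)[CH:8]=[N+:3]=[N-:1].CC(C)[C:5]#[CH:4]>>COC(=O)[C@@H:8]1[N:3]=[N:1][CH:4]=[C:5]1C(C)C`. I read the left side. C8 carries the ester group and one hydrogen, and N3 and N1 continue the chain from it. C5 carries the isopropyl group and C4 its hydrogen. Now the right side. Two bonds form: C8-C5 and N1-C4. C8-N3 drops to a single bond. C5-C4 is drawn triple on the left and double on the right.

The step drawn here, read from left to right, is a 1,3-dipolar cycloaddition of a diazo compound to an alkyne.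

The saddle point and the minima on both sides were optimised at B3LYP-D3(BJ)/def2-SVP. Every other level is a single point on those geometries. How high is the barrier at each level? How far apart do the two sides lie? How large is each shift?

Read every energy as electronic energy at B3LYP-D3(BJ)/def2-SVP in the gas phase unless the sentence names something else, and every barrier as measured from the separated molecules.

I begin with the geometry's own level, where the calculation gives a 15.4 kcal/mol barrier above the separated molecules, in electronic energy at B3LYP-D3(BJ)/def2-SVP in the gas phase. I go through the functionals one at a time. The next single point yields a 23.1 kcal/mol barrier above the separated molecules, in electronic energy at B3LYP/def2-SVP//B3LYP-D3(BJ)/def2-SVP in the gas phase. Then the same basis set with another functional: a 14.9 kcal/mol barrier above the separated molecules, in electronic energy at PBE0-D3(BJ)/def2-SVP//B3LYP-D3(BJ)/def2-SVP in the gas phase. Two single points share a functional and differ in basis set: one returns a 20.1 kcal/mol barrier above the separated molecules, in electronic energy at M06-2X/6-311+G(d,p)//B3LYP-D3(BJ)/def2-SVP in the gas phase, the other a 22.2 kcal/mol barrier above the separated molecules, in electronic energy at M06-2X/def2-TZVP//B3LYP-D3(BJ)/def2-SVP in the gas phase. The last single point stands at a 20.5 kcal/mol barrier above the separated molecules, in electronic energy at ωB97X-D/6-311+G(d,p)//B3LYP-D3(BJ)/def2-SVP in the gas phase.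

Now the two sides of the step, in the same order. I start with a reaction energy between the separate, relaxed molecules of the two sides, in electronic energy at B3LYP-D3(BJ)/def2-SVP in the gas phase that comes to -46.4 kcal/mol, and beside it I note a reaction energy between the separate, relaxed molecules of the two sides, in electronic energy at B3LYP/def2-SVP//B3LYP-D3(BJ)/def2-SVP in the gas phase that comes to -37.9 kcal/mol. The next pair is a reaction energy between the separate, relaxed molecules of the two sides, in electronic energy at PBE0-D3(BJ)/def2-SVP//B3LYP-D3(BJ)/def2-SVP in the gas phase that comes to -54.7 kcal/mol and a reaction energy between the separate, relaxed molecules of the two sides, in electronic energy at M06-2X/6-311+G(d,p)//B3LYP-D3(BJ)/def2-SVP in the gas phase that comes to -45.6 kcal/mol. I close the list with a reaction energy between the separate, relaxed molecules of the two sides, in electronic energy at M06-2X/def2-TZVP//B3LYP-D3(BJ)/def2-SVP in the gas phase that comes to -42.8 kcal/mol and a reaction energy between the separate, relaxed molecules of the two sides, in electronic energy at ωB97X-D/6-311+G(d,p)//B3LYP-D3(BJ)/def2-SVP in the gas phase that comes to -48.8 kcal/mol.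

Now the barrier shifts, level by level. What does the dispersion term do to the barrier?

At B3LYP-D3(BJ)/def2-SVP, in electronic energy, the D3(BJ) dispersion term lowers the barrier, counted from the separated molecules, by 7.7 kcal/mol.

I move to the second functional on the same basis set. There, from B3LYP-D3(BJ)/def2-SVP to PBE0-D3(BJ)/def2-SVP//B3LYP-D3(BJ)/def2-SVP the barrier, counted from the separated molecules, moves by 0.5 kcal/mol, which counts as about the same; both barriers are in electronic energy in the gas phase. Now the pair that shares a functional. For the first basis set, from B3LYP-D3(BJ)/def2-SVP to M06-2X/6-311+G(d,p)//B3LYP-D3(BJ)/def2-SVP the barrier, counted from the separated molecules, rises by 4.7 kcal/mol; both barriers are in electronic energy in the gas phase. For the second, from B3LYP-D3(BJ)/def2-SVP to M06-2X/def2-TZVP//B3LYP-D3(BJ)/def2-SVP the barrier, counted from the separated molecules, rises by 6.8 kcal/mol; both barriers are in electronic energy in the gas phase. One level remains, and from B3LYP-D3(BJ)/def2-SVP to ωB97X-D/6-311+G(d,p)//B3LYP-D3(BJ)/def2-SVP the barrier, counted from the separated molecules, rises by 5.1 kcal/mol; both barriers are in electronic energy in the gas phase.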